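`C=[C:5](/[C:6](C)=[N:1]/C)[CH3:7]`

Notes to self on the methyl shift series. The ring in which the bonds change has four atoms: N1, C6, C5 and C7. C7 is the methyl carbon that sits on C5 in the reactant and on N1 in the product. C5 and N1 are both bonded to C6, and C6 is the one ring atom that keeps all its neighbours. Reading the drawn structures: C7-N1 forms, C7-C5 breaks, C6-C5 rises to a double bond and C6-N1 drops to a single bond. C5 carries a double bond to a terminal methylene carbon in the reactant and keeps it, so in the product C5 has two double bonds and is the middle carbon of an allene. The methyl member written out in full is `C=[C:5](/[C:6](C)=[N:1]/C)[CH3:7]>>C=[C:5]=[C:6](C)[N:1](C)[CH3:7]`.

What differs from member to member is the group on N1, and nothing else. N1 is a ring atom, the one that takes up the new bond, so the varied group sits directly on a reacting atom and outside the ring of four. The four reactants are `C=[C:5]([CH3:7])/[C:6](C)=[N:1]/C` for methyl, `[H]/[N:1]=[C:6](\C)[C:5](=C)[CH3:7]` for hydrogen, `C=[C:5]([CH3:7])/[C:6](C)=[N:1]/N` for amino and `C=[C:5]([CH3:7])/[C:6](C)=[N:1]/O` for hydroxy. As drawn they fall into two groups by the atom attached to N1. In the methyl and hydrogen members that atom is a carbon or a hydrogen, without a lone pair. In the amino and hydroxy members it is a nitrogen or an oxygen, each with lone pairs, right next to the nitrogen that receives C7. The products are built the same way; the amino one, for instance, is `C=C=C(C)N(C)N`, with two nitrogens joined by a single bond.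

Before any energy, the conventions: the level is B3LYP-D3/TZVP in the gas phase and the energies are given in electronic energy, unless something else is named; a barrier is counted from the reactant as the data set optimised it on its own. The energies are the RGD1 data set's own, at B3LYP-D3/TZVP; the set assigned each saddle point to its reaction with a trained classifier and reports no path followed from any of them at a DFT level; bond orders and charges are ours, at B3LYP-D3(BJ)/def2-SVP on the data set's geometries.

How high is the climb for a methyl group changing places in a ring of four, and how do the four members line up? The computed values come out in rising order of the barrier in electronic energy at B3LYP-D3/TZVP in the gas phase (above the reactant as the data set optimised it on its own): the amino member, 95.3 kcal/mol, and the methyl member, 95.8 kcal/mol, about the same; the hydroxy member, 97.7 kcal/mol; the hydrogen member, 99.4 kcal/mol. The spread is a range of 4.1 kcal/mol between the smallest and the largest value of the barrier in electronic energy at B3LYP-D3/TZVP in the gas phase (above the reactant as the data set optimised it on its own) in the series. On where the saddle point stands between the two sides, the transition state is central in all four members.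

Next question: what does the saddle point look like in terms of the two bonds to C7? For the methyl member the optimised structure has 2.05 Å for C7-N1 and 2.30 Å for C7-C5 at the transition state of the methyl member. The hydrogen one has 2.07 Å for C7-N1 and 2.34 Å for C7-C5 at the transition state of the hydrogen member. With a lone-pair atom on N1, the amino case shows 2.09 Å for C7-N1 and 2.30 Å for C7-C5 at the transition state of the amino member, and the hydroxy case shows 2.07 Å for C7-N1 and 2.31 Å for C7-C5 at the transition state of the hydroxy member.

Now the reaction energies. All four products are allenes with an amine-type nitrogen on C6, and the calculation places them in rising order of the reaction energy in electronic energy at B3LYP-D3/TZVP in the gas phase (between the molecules of the two sides, each as the data set optimised it on its own): the hydrogen member, 24.4 kcal/mol, and the methyl member, 24.4 kcal/mol, about the same; the amino member, 31.4 kcal/mol; the hydroxy member, 33.0 kcal/mol. Does the reaction energy go along with the barrier here?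

Among the four members, in two of the four pairs that differ in both, the lower barrier in electronic energy at B3LYP-D3/TZVP in the gas phase goes with the lower reaction energy, in the other two with the higher: the two do not go one way together; in one further pair the barrier differs though the reaction energy does not.

Now the charges, for which one more convention is needed: bond orders are Wiberg bond orders in the IAO basis and charges are IAO charges, at B3LYP-D3(BJ)/def2-SVP on the data set's geometries. N1 bears the varied group, and it is the atom to look at next. Across the members the result is in rising order of the charge on N1 at the transition state: the hydrogen member, -0.35 e; the methyl member, -0.19 e; the amino member, -0.12 e; the hydroxy member, -0.07 e. Does the charge on N1 go along with the barrier?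

Among the four members, in three of the five pairs that differ in both, the lower barrier in electronic energy at B3LYP-D3/TZVP in the gas phase goes with the less negative charge on N1 at the transition state, in the other two with the more negative: the two do not go one way together.

C5 is the ring atom that gives up the methyl group. It sits three bonds from the varied group, with C6 and N1 in between. Its charges stand in rising order of the charge on C5 at the transition state: the hydrogen member, -0.18 e, and the methyl member, -0.17 e, about the same; the amino member, -0.09 e, and the hydroxy member, -0.07 e, about the same. Does the charge on C5 go along with the barrier?

Among the four members, in two of the three pairs that differ in both, the lower barrier in electronic energy at B3LYP-D3/TZVP in the gas phase goes with the less negative charge on C5 at the transition state, in the other one with the more negative: the two do not go one way together; in two further pairs the barrier differs though that charge does not.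

Last item for later use, the migrating carbon itself. The methyl member has C7 with a charge of -0.32 e at the transition state of the methyl member, and the hydrogen member has C7 with a charge of -0.31 e at the transition state of the hydrogen member. The amino member has C7 with a charge of -0.37 e at the transition state of the amino member, and the hydroxy member has C7 with a charge of -0.35 e at the transition state of the hydroxy member.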